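Study notes: one saddle point, several barriers. The drawing comes first: `O=[C:7]=[CH:1]/[CH:2]=[CH:6]\[CH:4]=[CH:9]/Cl>>O=[C:7]1[CH:1]=[CH:2][CH:6]=[CH:4][C@H:9]1Cl`. C7 is the ketene carbon, double-bonded to the oxygen at one end of the open chain. C9 stands at the other end and carries the chlorine and one hydrogen. Between them lie C1, C2, C6 and C4, each with one hydrogen. C7-C9 forms. C1-C2 and C6-C4 rise to a double bond. C7-C1, C2-C6 and C4-C9 drop to a single bond. The product is a six-membered ring with the chlorine on the carbon beside the carbonyl group.

The step drawn here, read from left to right, is a six-electron ring closure of a dienylketene to a cyclohexa-2,4-dienone.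

How high is the climb between these two ends? And what does "the barrier" refer to: which kind of energy, which level, which medium?

Convention for everything below: energies are given in electronic energy at ωB97M-V/def2-TZVP//B3LYP-D3(BJ)/def2-SVP in the gas phase, unless something else is named, and a barrier is counted from the minimum at the reactant end of the path. Start from the bare electronic energy, where the calculation gives a barrier of 19.3 kcal/mol in electronic energy above the minimum at the reactant end of the path at ωB97M-V/def2-TZVP//B3LYP-D3(BJ)/def2-SVP in the gas phase.

Now walk through the kinds of energy. Zero-point energy is the vibrational energy that a molecule keeps even in its lowest vibrational state. With that term included, the step has a barrier of 19.1 kcal/mol in electronic energy with zero-point energy above the minimum at the reactant end of the path at ωB97M-V/def2-TZVP//B3LYP-D3(BJ)/def2-SVP in the gas phase. Next comes enthalpy, with a barrier of 18.3 kcal/mol in enthalpy above the minimum at the reactant end of the path at ωB97M-V/def2-TZVP//B3LYP-D3(BJ)/def2-SVP in the gas phase. Free energy enters with a barrier of 20.3 kcal/mol in free energy (harmonic, 1 atm) above the minimum at the reactant end of the path at ωB97M-V/def2-TZVP//B3LYP-D3(BJ)/def2-SVP in the gas phase. The low modes and the standard state are the last two switches, and they bring a barrier of 20.0 kcal/mol in free energy (low modes after Grimme, 1 M) above the minimum at the reactant end of the path at ωB97M-V/def2-TZVP//B3LYP-D3(BJ)/def2-SVP in the gas phase.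

Now keep the structures and swap the method. Side by side, with the saddle point and the minima on both sides kept as optimised at B3LYP-D3(BJ)/def2-SVP, the barrier in electronic energy above the minimum at the reactant end of the path in the gas phase comes to 15.6 kcal/mol at B3LYP-D3(BJ)/def2-SVP, 16.7 kcal/mol at B3LYP-D3(BJ)/def2-TZVP, 14.9 kcal/mol at PBE0-D3(BJ)/def2-SVP, 19.0 kcal/mol at ωB97X-D/def2-SVP and 19.3 kcal/mol at ωB97M-V/def2-TZVP. Two of these can be set against the level of the geometry. Keeping the functional, set against B3LYP-D3(BJ)/def2-SVP, B3LYP-D3(BJ)/def2-TZVP//B3LYP-D3(BJ)/def2-SVP raises the barrier, counted from the minimum at the reactant end of the path, by 1.1 kcal/mol, both in electronic energy in the gas phase. Changing it, set against B3LYP-D3(BJ)/def2-SVP, ωB97X-D/def2-SVP//B3LYP-D3(BJ)/def2-SVP raises the barrier, counted from the minimum at the reactant end of the path, by 3.4 kcal/mol, both in electronic energy in the gas phase.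

What about a surrounding medium? Two continuum settings come last. For the first solvent, going from the gas phase to the SMD (solvation model based on density) continuum model of acetonitrile at B3LYP-D3(BJ)/def2-SVP, in electronic energy, moves the barrier, counted from the minimum at the reactant end of the path, by 0.5 kcal/mol, which counts as about the same. Switching solvent, going from the gas phase to the SMD (solvation model based on density) continuum model of toluene at B3LYP-D3(BJ)/def2-SVP, in electronic energy, moves the barrier, counted from the minimum at the reactant end of the path, by 0.4 kcal/mol, which counts as about the same.

Where does the step lead past the saddle point? The step has a reaction energy of -23.2 kcal/mol in electronic energy between the minima at the two ends of the path at B3LYP-D3(BJ)/def2-SVP in the gas phase. The step has a reaction energy of -24.3 kcal/mol in electronic energy between the minima at the two ends of the path at ωB97M-V/def2-TZVP//B3LYP-D3(BJ)/def2-SVP in the gas phase.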